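Start at the reactant end of the path, before any bond has started to change. Two molecules stand there, the amine borane `[BH3-][NH3+]` and the ketone `CCCC(=O)COC`, and the whole step as drawn is `[BH3-:8][NH3+:5].CCC[C:1](COC)=[O:9]>>[BH2:8][NH2:5].CCC[C@@H:1](COC)[OH:9]`. As drawn, from left to right, this step is a transfer of two hydrogens from an amine borane to a carbonyl group.

Take the amine borane. B8 and N5 are bonded to each other, with a formal negative charge drawn on boron and a formal positive charge drawn on nitrogen. B8 carries three hydrogens, and H8 is the one that reacts. N5 carries three hydrogens, and H5 is the one that reacts. The other two hydrogens on each of these atoms stay where they are through the step as drawn.

Now the ketone. C1 is the carbonyl carbon, double-bonded to O9. Besides O9 it carries two carbon groups: a straight propyl chain and a methoxymethyl group. That second group puts an ether oxygen one carbon away from C1; this oxygen is unlabelled and keeps both of its bonds. C1 bears no hydrogen at the start.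

Now the bond changes. Two bonds form and two break. H8 leaves boron and goes to carbon: B8-H8 breaks and H8-C1 forms. H5 leaves nitrogen and goes to oxygen: H5-N5 breaks and H5-O9 forms. In the same step C1-O9 drops to a single bond. The ketone thus takes up one hydrogen at each end of its carbonyl group, one on carbon and one on oxygen.

On the right side stand two neutral molecules. `CCC[C@H:1]([OH:9])COC` is the alcohol: C1 now carries the former H8, the hydroxyl oxygen O9 with the former H5, the propyl chain and the methoxymethyl group. Those are four different groups, so C1 is a stereocentre, drawn with one definite configuration. `[BH2:8][NH2:5]` is what remains of the amine borane: B8 and N5 are still bonded, each with two hydrogens, and the drawn charges are gone.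

Energies are electronic, at B3LYP-D3(BJ)/def2-SVP in the gas phase, counted from the complex of the two partners; how far a bond has come means the share made of its change in Wiberg bond order between the path's two ends. The step has a barrier of 13.1 kcal/mol and a reaction energy of -10.8 kcal/mol. The saddle point has H5-O9 at 1.31 Å (bond order 0.33), H8-C1 at 1.41 Å (bond order 0.40), H5-N5 at 1.18 Å (bond order 0.56) and B8-H8 at 1.36 Å (bond order 0.54). The 166 steps of its class, computed alike, have a median of 38% for how far the four forming and breaking bonds have come at the saddle point, and eight of ten lie between 34% and 40%; here it is 39% on the mean: this step lies at the upper edge of that span, within a point of its end. Halved at the median of their reaction energies, -16.4 kcal/mol, these steps show a median of 36% at the saddle points of the more downhill half and of 39% in the other half: in this class the bonds have come less far at the saddle points of the more downhill steps; this step is of the less downhill half. Over 159 classes computed alike the classes' saddle points lie at a median of 26% in the most downhill third of the classes, by their median reaction energies (-108.0 kcal/mol to -34.6 kcal/mol), of 39% in the middle third and of 51% in the third at the uphill end (-9.5 kcal/mol to +38.3 kcal/mol); this step's class, at -16.4 kcal/mol, stands in the middle third; for related steps textbooks know this direction, the more downhill the earlier the saddle point, as the Hammond postulate. In this step's class the bonds have come within 4 points of the class's median in eight of ten or more of the steps: so much to allow for on a next step of the class; less far the more downhill that next step is.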